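`CC(=O)OC[c:1]1[n:9][n:3](C)[c:7](=O)[o:8]1`

Reacting atoms and their neighbours: C1 carries an acetoxymethyl group, a methylene bonded through oxygen to an acetyl carbonyl. N3 carries a methyl group. C7 carries a carbonyl oxygen. N9 and O8 carry nothing beyond their ring bonds. The molecule is `CC(=O)OC[c:1]1[n:9][n:3](C)[c:7](=O)[o:8]1`, a neutral heterocycle. Its ring has five atoms: two carbons, two nitrogens and one oxygen, with the two nitrogens adjacent. Round the ring, C1 is bonded to N9, N9 to N3, N3 to C7, C7 to O8 and O8 back to C1. Note to self: this is a fragmentation, with one starting molecule, two products and no partner involved. C1-O8 breaks and N3-C7 breaks, which opens the ring and gives `CC(=O)OC[C:1]#[N+:9][N-:3]C` and `O=[C:7]=[O:8]`. New in the open chain: a triple bond between C1 and N9, a formal positive charge on N9 and a formal negative charge on N3. The other fragment is carbon dioxide, where C7 holds its carbonyl oxygen and C7-O8 rises to a double bond.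

For this reaction's class there is a card (a summary in numbers, counted over reactions of one class), made from 34 reactions that we computed ourselves; as drawn, each is a loss of carbon dioxide from a 1,3,4-oxadiazol-2(3H)-one to a nitrile imine; these reactions all start from a 3-methyl-1,3,4-oxadiazol-2-one with a group at position 5, a 3-ethyl-1,3,4-oxadiazol-2-one with a carbon group at position 5, a 5-methyl or 5-phenyl-1,3,4-oxadiazol-2-one with a group on nitrogen 3, or a 5-methyl-3-phenyl-1,3,4-oxadiazol-2-one with a group in the meta position. Measured from the minimum at the reactant end of the path, every barrier here is an electronic energy at ωB97M-V/def2-TZVP//B3LYP-D3(BJ)/def2-SVP in the gas phase. The card's barriers have a median of 58.8 kcal/mol; eight of ten lie between 57.0 kcal/mol and 61.1 kcal/mol. As an estimate for a member left out, the median of the others has a mean absolute error of 1.6 kcal/mol; for 79% of the members it lies within two kcal/mol. The other members' median gives this reaction 58.8 kcal/mol. For this reaction the calculation gives a barrier of 60.4 kcal/mol. Among the card's barriers this one lies inside the span that holds eight of ten. Estimate and calculation lie 1.6 kcal/mol apart, the estimate too low; on the mean the card errs by 1.6 kcal/mol, so this miss is about as large. At the saddle point, in eight of ten of the card's reactions C1-O8 measures between 2.30 Å and 2.52 Å; the card's estimate is 2.47 Å, the calculated length 2.43 Å; in eight of ten of the card's reactions N3-C7 measures between 1.65 Å and 1.76 Å; the card's estimate is 1.67 Å, the calculated length 1.70 Å.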